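Start with the groups at the reacting atoms, as drawn in `C[C:4](C)=[CH:2][CH2:5][S@:6](C)=[N:8]C(=O)CC#N>>C[C:4](C)([CH:2]=[CH2:5])[N:8](C(=O)CC#N)[S:6]C`. What sits there? C4 carries two methyl groups, S6 carries one methyl group, N8 carries a cyanoacetyl group, and C5 is a methylene carbon. As drawn, from left to right, this step is a [2,3] rearrangement of an allyl sulfilimine to an N-allyl sulfenamide.

What is the molecule on the left? It is `C[C:4](C)=[CH:2][CH2:5][S@:6](C)=[N:8]C(=O)CC#N`, an open chain with a double bond between C4 and C2 and with C5 as the allyl carbon bonded to S6. Its sulfur is drawn with a double bond to nitrogen and with a defined configuration. And on the right? There you have `C=CC(C)(C)N(SC)C(=O)CC#N`, again one open-chain molecule, built from the same atoms.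

Which bond is new on the product side? C4-N8 forms, so the nitrogen now stands on the carbon with the two methyl groups. Which bond is gone? C5-S6 breaks, and no allyl carbon is bonded to sulfur on the right. What happens to the allyl unit between those two ends? C2-C5 rises to a double bond and C4-C2 drops to a single bond, which makes C5 the terminal methylene carbon of a vinyl group on C4. The bond between sulfur and nitrogen is drawn single on the right, and the sulfur there has no configuration marked. You now count one molecule on each side of the arrow.

In this class one molecule becomes another; a reaction energy here is the product side's energy less the reactant side's, taken between the reactant and the product, each at its lowest located minimum; a single level serves throughout, B3LYP-D3(BJ)/def2-SVP in the gas phase, for geometries and harmonic frequencies too. This step's reaction energy is -17.7 kcal/mol in electronic energy and -17.0 kcal/mol with zero-point energy: a correction of +0.7 kcal/mol. Every vibration keeps some energy even at absolute zero, its zero-point energy, and the correction is the change of that energy; the number of molecules stays the same, so no free motion is traded for vibration: the correction comes from vibrations that have grown stiffer or softer. Taking every class together, over 17,607 computed steps in which one molecule becomes another, none larger than 26 non-hydrogen atoms, the median correction is 0.0 kcal/mol, four in five from -0.9 kcal/mol to +1.9 kcal/mol; so the rule by the count of molecules reads, for a step of no known class: its electronic reaction energy unchanged, with 1.9 kcal/mol as the margin. Among 70 counted steps of this class the median correction is +1.1 kcal/mol; +0.6 kcal/mol to +1.3 kcal/mol holds four in five; this step lies inside that range. With the class known, add 1.1 kcal/mol to a further step's electronic reaction energy to get the one with zero-point energy, with a margin of 0.5 kcal/mol, that range's farthest reach from its median, which covers at least four in five of the counted steps; it is the correction's spread that the margin measures: how accurate the reaction energy is at this level is another matter. Here the rule by the count of molecules leaves -17.7 kcal/mol as it stands, and the calculation gives -17.0 kcal/mol: a gap of 0.7 kcal/mol, inside that rule's margin of 1.9 kcal/mol. The class's rule yields -17.7 kcal/mol plus 1.1 kcal/mol, that is -16.6 kcal/mol, and leaves 0.4 kcal/mol to the computed -17.0 kcal/mol: inside the class's margin of 0.5 kcal/mol; of the two the class's rule lands nearer. The def2-SVP basis is too small for the bonds of oxidised sulfur. B3LYP-D3(BJ)/def2-SVP puts this step's electronic reaction energy too low: on the same geometries ωB97M-V/def2-TZVP gives -11.6 kcal/mol.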